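The step as drawn is `CO[C:10](/[CH:11]=[CH:9]\[CH:4]=[CH:6]/[CH3:5])=[CH:3]\OC>>CO/[C:10](=[CH:11]/[CH:9]=[CH:4]\[CH:6]=[CH2:5])[CH2:3]OC`. C5 is a methyl carbon at one end of the chain, and it carries H5. C3 at the other end is an alkene carbon with a methoxy group on it, and its neighbour C10 carries the second methoxy group. C6, C4, C9 and C11 run between the two ends. H5-C5 breaks and H5-C3 forms. C5-C6 rises to a double bond, C4-C9 rises to a double bond and C11-C10 rises to a double bond. C6-C4 drops to a single bond, C9-C11 drops to a single bond and C10-C3 drops to a single bond. The step drawn here, read from left to right, is a [1,7]-sigmatropic hydrogen shift.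

The forecaster expected the length of the chain to make this shift a relatively easy one. It reasoned that the methoxy group on C3 would add electron density and slightly disfavour receiving the hydrogen. The forecaster also expected the step to be mildly uphill. It reasoned that the product would lose one enol ether and would swap a substituted internal alkene for an unsubstituted terminal one.

Now for numbers, and first the terms: unless something else is named, an energy here is an electronic energy at ωB97M-V/def2-TZVP on geometries from B3LYP-D3(BJ)/def2-SVP in the gas phase, and a barrier is counted from the reactant at its lowest located minimum. The calculation gives a 29.6 kcal/mol barrier in electronic energy above the reactant at its lowest located minimum at ωB97M-V/def2-TZVP//B3LYP-D3(BJ)/def2-SVP in the gas phase. On the height of the step, the blind forecast of 23.0 kcal/mol for the barrier in electronic energy above the reactant at its lowest located minimum at ωB97M-V/def2-TZVP//B3LYP-D3(BJ)/def2-SVP in the gas phase came out 6.6 kcal/mol too low.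

That figure can be restated in other kinds of energy. The vibrations come in first, with a 27.3 kcal/mol barrier in electronic energy with zero-point energy above the reactant at its lowest located minimum at ωB97M-V/def2-TZVP//B3LYP-D3(BJ)/def2-SVP in the gas phase. Next in line stands a 26.2 kcal/mol barrier in enthalpy above the reactant at its lowest located minimum at ωB97M-V/def2-TZVP//B3LYP-D3(BJ)/def2-SVP in the gas phase. Then comes a 29.8 kcal/mol barrier in free energy (harmonic, 1 atm) above the reactant at its lowest located minimum at ωB97M-V/def2-TZVP//B3LYP-D3(BJ)/def2-SVP in the gas phase. Changing the standard state gives a 29.8 kcal/mol barrier in free energy (harmonic, 1 M) above the reactant at its lowest located minimum at ωB97M-V/def2-TZVP//B3LYP-D3(BJ)/def2-SVP in the gas phase.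

The treatment of low modes after Grimme places each vibration's entropy between that of a harmonic oscillator and that of a free rotor, the softer vibrations closer to the rotor, while zero-point energy and enthalpy stay harmonic. That treatment gives a 28.8 kcal/mol barrier in free energy (low modes after Grimme, 1 atm) above the reactant at its lowest located minimum at ωB97M-V/def2-TZVP//B3LYP-D3(BJ)/def2-SVP in the gas phase. At the other standard state stands a 28.8 kcal/mol barrier in free energy (low modes after Grimme, 1 M) above the reactant at its lowest located minimum at ωB97M-V/def2-TZVP//B3LYP-D3(BJ)/def2-SVP in the gas phase.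

The geometries can also stay put while the method changes. On the geometries optimised at B3LYP-D3(BJ)/def2-SVP, the saddle point's and those of the minima on both sides, the barrier in electronic energy above the reactant at its lowest located minimum in the gas phase comes to 24.3 kcal/mol at B3LYP-D3(BJ)/def2-SVP, 25.8 kcal/mol at B3LYP-D3(BJ)/def2-TZVP, 27.5 kcal/mol at M06-2X/6-311+G(d,p), 22.8 kcal/mol at PBE0-D3(BJ)/def2-SVP and 29.6 kcal/mol at ωB97M-V/def2-TZVP. Keeping the functional, set against B3LYP-D3(BJ)/def2-SVP, B3LYP-D3(BJ)/def2-TZVP//B3LYP-D3(BJ)/def2-SVP raises the barrier, counted from the reactant at its lowest located minimum, by 1.5 kcal/mol, both in electronic energy in the gas phase. Next, set against B3LYP-D3(BJ)/def2-SVP, M06-2X/6-311+G(d,p)//B3LYP-D3(BJ)/def2-SVP raises the barrier, counted from the reactant at its lowest located minimum, by 3.2 kcal/mol, both in electronic energy in the gas phase. Last, set against B3LYP-D3(BJ)/def2-SVP, PBE0-D3(BJ)/def2-SVP//B3LYP-D3(BJ)/def2-SVP lowers the barrier, counted from the reactant at its lowest located minimum, by 1.5 kcal/mol, both in electronic energy in the gas phase.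

That leaves the question of where the step leads. The calculation finds a 2.8 kcal/mol reaction energy in electronic energy between the minima at the two ends of the path at B3LYP-D3(BJ)/def2-SVP in the gas phase. It also has a 1.3 kcal/mol reaction energy in electronic energy between the minima at the two ends of the path at ωB97M-V/def2-TZVP//B3LYP-D3(BJ)/def2-SVP in the gas phase. The step shows a -1.9 kcal/mol reaction energy in electronic energy between the separate, relaxed molecules of the two sides at ωB97M-V/def2-TZVP//B3LYP-D3(BJ)/def2-SVP in the gas phase. The blind forecast of 3.0 kcal/mol for the reaction energy in electronic energy between the separate, relaxed molecules of the two sides at ωB97M-V/def2-TZVP//B3LYP-D3(BJ)/def2-SVP in the gas phase came out 4.9 kcal/mol too high.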